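Question: for the fragmentation `[H]/N=[C:8](/C)[CH2:7][CH:4](O)[N:5](C)C>>O[CH:4]=[CH2:7].[H]/N=[C:8](/C)[N:5](C)C`, what would one forecast from the structures alone for the barrier, for the two breaking bonds and for the position of the transition state, and what does the calculation give for each?

The forecaster could see the drawn structures, the bonds that change, the method and the medium. It could see no energy, no distance and no bond order. The reactant is `[H]/N=[C:8](/C)[CH2:7][CH:4](O)[N:5](C)C`. In it C4 bears a hydroxyl group and the dimethylamino nitrogen N5, and C4 is bonded through the methylene carbon C7 to the imine carbon C8. The products are `O[CH:4]=[CH2:7]` and `[H]/N=[C:8](/C)[N:5](C)C`. Between these pictures N5-C8 forms, C7-C8 breaks and C4-N5 breaks, while C4-C7 rises to a double bond. The reacting atoms make a ring of four atoms at the transition state.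

On the barrier, the forecaster reasoned that a four-centre arrangement of this kind is electronically unfavourable. It expected three things to bring the cost down. The lone pair on the amino nitrogen should be able to attack the imine carbon, so that the nitrogen would use one orbital for the new bond and another for the old one. The hydroxyl group was expected to support positive charge on the carbon that gives up the nitrogen. The imine nitrogen, the forecaster thought, could take up negative charge. With this help it guessed a value toward the lower side of the range that it assumed for four-centre transition states.

On the geometry, the forecaster expected the bond from the hydroxyl-bearing carbon to nitrogen to be strongly stretched, because the nitrogen would have to swing over to the imine carbon and the cation would allow heavy ionisation. The carbon-carbon bond should, in the forecaster's view, be stretched to a smaller degree. The forecaster pictured the imine carbon as becoming roughly tetrahedral when the nitrogen attaches and as releasing the methylene carbon only after that. With both breaking bonds elongated, and with a reaction energy that it expected to lie close to zero, the forecaster judged that the transition state would be central.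

Bond orders (Wiberg, IAO basis) and IAO charges are ours, at B3LYP-D3(BJ)/def2-SVP on the geometries of the RGD1 data set. The saddle point and the energies are that set's own: electronic energies at B3LYP-D3/TZVP in the gas phase, each side as the set optimised it, each molecule on its own. The set assigned the saddle point to this reaction with a trained classifier, and it reports no path followed from it at a DFT level.

The answer takes the geometry of the four-membered ring before the energies. For the carbon-carbon bond the optimised saddle point has a C7-C8 distance of 2.35 Å at the transition state. The forecast of 1.90 Å for C7-C8 came out 0.45 Å too short. The bond from carbon to the leaving nitrogen comes next, with a C4-N5 distance of 1.68 Å. For this second length, the forecast of 2.30 Å for C4-N5 came out 0.62 Å too long. The new bond shows an N5-C8 distance of 1.57 Å. The bond orders set the two breaking bonds side by side: the bond order of C4-N5 at the transition state, 0.67, is larger than that of C7-C8, 0.26. Expressed as shares of each bond's change, C7-C8 has made 73% of its change in bond order at the transition state, and C4-N5 has made 33% of its change in bond order. For the forming bond, N5-C8 has made 70% of its change in bond order. The bond that becomes the double bond of the enol has a bond order of 1.21 for C4-C7. Over the ring, the three forming and breaking bonds have made 59% of their change in bond order on average. As to where the saddle point stands between the two sides, the blind forecast that the transition state would be central holds: the saddle point is central.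

Now the energies. The two products give a reaction energy that comes to 18.1 kcal/mol. At this level, with the products taken separately, that lies above the forecaster's guess of a value close to zero. The back reaction has a 54.0 kcal/mol reverse barrier above the separate products. In the forward direction the calculation finds a 72.1 kcal/mol barrier above the reactant. On this height, the blind forecast of 60.0 kcal/mol for the barrier came out 12.1 kcal/mol too low.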